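Start with what sits on the ring of `C/C(c1ccncc1)=[C:8]1/[CH2:4][C:6](=O)[O:3]1`. The ring has four atoms: C8, C4, C6 and O3. C4 is a methylene group between C8 and C6. C6 carries a carbonyl oxygen and is joined to the ring oxygen O3. C8, joined to O3 and to C4, carries an exocyclic double bond to a carbon that bears a methyl group and a pyridyl ring. Now you can write the whole step: `C/C(c1ccncc1)=[C:8]1/[CH2:4][C:6](=O)[O:3]1>>CC(c1ccncc1)=[C:8]=[O:3].O=[C:6]=[CH2:4]`. The step drawn here, read from left to right, is a [2+2] cycloreversion of a 4-alkylidene beta-lactone to two ketenes. You can read the changes off the drawing. Two bonds break, C4-C8 and C6-O3. C4-C6 rises to a double bond in `C=C=O`, and O3-C8 rises to a double bond in `CC(=C=O)c1ccncc1`.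

What would a forecaster make of this from the structures alone? The forecaster judged the step thermally demanding because two bonds must break to make the cumulated double bonds. It reasoned that C6-O3 would be the weaker, more polarized bond and would stretch first. It expected an enolate-like oxygen on C8, with its negative character spread into the alkene and the pyridyl ring. C4-C8 should then follow as C4 turned into the end carbon of the simple ketene. The forecaster expected an uphill reaction, and it reasoned that the transition state should therefore resemble the products and lie late. It expected a single stage all the same, with one transition state and no intermediate plateau.

Now follow the calculation along the path. The level is B3LYP-D3(BJ)/def2-SVP in the gas phase and the energies are given in electronic energy, unless something else is named; a barrier is counted from the minimum at the reactant end of the path. By bond order is meant the Wiberg bond order in the IAO basis. Keep your eye on C6-O3 and C4-C8: at 26% of the stretch of the path in which the bonds change the electronic energy at B3LYP-D3(BJ)/def2-SVP in the gas phase is 36.4 kcal/mol above the minimum at the reactant end of the path, with C4-C8 at 1.54 Å (bond order 0.93), C6-O3 at 1.91 Å (0.50).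

Where does the transition state lie? The transition state comes at 54% of the stretch of the path in which the bonds change. As for its place on the path, the blind forecast that the transition state would be late does not hold: judged by how far the bond changes have come at the transition state, 57% on average (under 40% early, over 60% late), the transition state is central; the per cent of the stretch says where it lies on the way, which is another measure.

How high does the path go? The calculation gives a 48.7 kcal/mol barrier in electronic energy above the minimum at the reactant end of the path at ωB97M-V/def2-TZVP//B3LYP-D3(BJ)/def2-SVP in the gas phase. Beside it stands a 46.2 kcal/mol barrier in electronic energy above the minimum at the reactant end of the path at B3LYP-D3(BJ)/def2-SVP in the gas phase. The blind forecast of 45.0 kcal/mol for the barrier in electronic energy above the minimum at the reactant end of the path at B3LYP-D3(BJ)/def2-SVP in the gas phase lies 1.2 kcal/mol under the calculated value and counts as a hit.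

Do C6-O3 and C4-C8 change together or one after the other? The blind forecast that C6-O3 would change before C4-C8 along the path holds: along the path C4-C8 lags behind C6-O3. C6-O3 reaches half of its change at 26% of the stretch of the path in which the bonds change, and C4-C8 reaches half of its change at 69% of that stretch. On the shape of the path, the blind forecast that the path would run in one stage holds: along the path the bonds change in one stage.

Look once more at C4-C8 and C6-O3: at 75% of the stretch of the path in which the bonds change the electronic energy at B3LYP-D3(BJ)/def2-SVP in the gas phase is 44.0 kcal/mol above the minimum at the reactant end of the path, with C4-C8 at 1.97 Å (bond order 0.39), C6-O3 at 2.77 Å (0.06). The point at 75% of that stretch is not the path's end: its energy stands 22.1 kcal/mol above the minimum at the product end of the path. The step carries a reaction energy in electronic energy between the minima at the two ends of the path at B3LYP-D3(BJ)/def2-SVP in the gas phase that comes to 21.9 kcal/mol.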